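Look at the two open chains before you think about any energy. The hydroxy member starts from `C[C:2](=[CH:9]/N)/[C:5](O)=[CH:4]\C` and the amino member from `C[C:2](=[CH:9]/N)/[C:5](N)=[CH:4]\C`. In both you find a chain of four carbons, C4, C5, C2 and C9. C4 carries a methyl group, C2 carries a methyl group, and C9 carries an amino group. What has to happen? C9-C4 forms, and a ring of four atoms closes. C5-C4 drops to a single bond, C2-C9 drops to a single bond, and C5-C2 rises to a double bond. For the hydroxy member the whole step is written `C[C:2](=[CH:9]/N)/[C:5](O)=[CH:4]\C>>C[C:2]1=[C:5](O)[CH:4](C)[CH:9]1N`.

Where does the one change sit? It sits on C5, which bears a hydroxy group in one member and an amino group in the other. C5 is an inner atom of the chain, next to C4, and it takes no part in the new bond itself.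

What would you expect from that? The forecaster reasoned that the group on C5 and the nitrogen on C9 would push electron density toward the same carbons in the open chain. It thought that this doubled push should cost the open chain some energy. The forecaster argued that the nitrogen on C9 would leave the conjugated system as the ring closes, and that the group on C5 would then support the developing double bond alone. The forecaster reasoned that a stronger donor should suffer from the one and profit from the other. The forecaster judged that the amino group would be the stronger donor. The amino member was expected to have the lower barrier.

Now you need energies, and a convention comes with them: energies are given in electronic energy at ωB97M-V/def2-TZVP//B3LYP-D3(BJ)/def2-SVP in the gas phase, unless something else is named, and a barrier is counted from the minimum at the reactant end of the path. On the question of the barriers, the blind forecast that the amino member would have the lower barrier does not hold: the barrier in electronic energy above the minimum at the reactant end of the path at ωB97M-V/def2-TZVP//B3LYP-D3(BJ)/def2-SVP in the gas phase for the amino member, 52.2 kcal/mol, and that for the hydroxy member, 52.1 kcal/mol, are about the same. Put as a difference, the barrier in electronic energy above the minimum at the reactant end of the path at ωB97M-V/def2-TZVP//B3LYP-D3(BJ)/def2-SVP in the gas phase of the hydroxy member and that of the amino member lie 0.1 kcal/mol apart, which counts as about the same.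

Turn to the transition states. Before you read charges or the progress of a bond, note that the bond orders are of Wiberg's kind, in the IAO basis and the charges are IAO charges, at B3LYP-D3(BJ)/def2-SVP. The new bond is the natural thing to ask about, and the calculation finds that the two members are about the same in the share of its change in bond order that C9-C4 has made and the charge on C9, all at the transition state. As for the place on the path, the transition state is central in both members. What about C4, the neighbour of the changed position? There the calculation finds that the charge on C4 at the transition state of the hydroxy member, -0.27 e, is more negative than that at the transition state of the amino member, -0.24 e.

And where does the step end? According to the calculation, the reaction energy in electronic energy between the minima at the two ends of the path at ωB97M-V/def2-TZVP//B3LYP-D3(BJ)/def2-SVP in the gas phase for the amino member, 6.4 kcal/mol, is lower than that for the hydroxy member, 7.5 kcal/mol.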